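`COc1ccc(-c2cn([C@H]3CCC[C:1]3=[O:7])nn2)cc1.[IrH+:3]1<-2<-3<-4<-5(<-[cH-]6[cH]2[cH]3[cH]4[cH]56)<-[NH2:5]CC[N:4]1S(=O)(c1ccc(cc1)C)=O>>COc1ccc(-c2cn([C@H]3CCC[C@@H:1]3[OH:7])nn2)cc1.[Ir+:3]<-1<-2<-3<-45(<-[cH]6[cH-]4[cH]3[cH]2[cH]16)[N:4](S(=O)(c1ccc(C)cc1)=O)CC[NH:5]5`

Starting from the methoxy group at one end of the ketone, the walk passes through a benzene ring to a triazole, and a nitrogen of that triazole carries a cyclopentanone ring at the carbon bonded to the carbonyl carbon C1, which holds O7. The partner ends in Ir3, which is bonded to the hydride H3, to the sulfonamide nitrogen N4 and to the amine nitrogen N5, and N5 carries H5. What happens here is the reduction of a carbonyl group by an iridium hydride and the amine bound beside it. An ethylene bridge joins N4 to N5, and the sulfonyl group on N4 bears a toluene ring. In the starting complex Ir3 bears cyclopentadienyl and a tosylated ethylenediamine. Energies and structures stem from OrbMol v2, which is a neural network potential. The charges drawn on the metal and on its ring cancel, and the complex is neutral. The end of the drawing shows an alcohol on the cyclopentane ring. By the drawing, C1-H3 and O7-H5 form while Ir3-H3 and N5-H5 break.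

The drawing leaves several questions open. Do the partners stay together? At the start and at the end the two drawn molecules make up a single complex. How far has each hydrogen travelled at the saddle point? At the saddle point the hydride lies nearer to carbon than to the metal but still bridges both, and the proton is on the move. Ir3-H3 moves from 1.60 Å at the start to 1.99 Å in the transition state, and N5-H5 runs from 1.02 Å at the start to 1.15 Å in the transition structure. The saddle-point length of O7-H5 is left out, as the method fixes it less well. How do the moving atoms line up there? The angle Ir3-H3-C1 is 154° in the transition structure, and at the saddle point the angle N5-H5-O7 comes to 165°. What happens to the carbonyl group and to the nitrogens on the metal? At the start O7-C1 is 1.20 Å, at the saddle point 1.31 Å, at the end 1.41 Å. Ir3-N5 is 2.14 Å at the start, 2.08 Å in the transition state and 1.93 Å at the end, and Ir3-N4 stands at 2.05 Å in the transition state, against 2.09 Å at the start and 2.03 Å at the end. What do the new bonds look like once the step is over? C1-H3 passes from 1.21 Å at the transition state to 1.10 Å at the end, and O7-H5 is 0.97 Å at the end.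

What does the passage cost? OrbMol v2 imitates ωB97M-V/def2-TZVPD, and a small network trained at that level on similar steps corrected the electronic energies. Zero-point energy is not part of the electronic energies, and a hydrogen moves in this step. The scale is gas-phase electronic energy, from the first minimum. The step has to climb an activation barrier of 24.5 kcal/mol. Just one starting conformer and arrangement of the partners was followed. Counted from the start, the final form is 5.9 kcal/mol higher, and this alcohol complex faces a return barrier of 18.6 kcal/mol. Just this one step of the cycle was computed.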